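Look at the reactant `C[C:1](C)([NH:9][CH:2]=O)[CH3:7]` and see what sits around the reacting atoms. C1 is a quaternary carbon: it carries three methyl groups, one of them C7, and the nitrogen N9. N9 bears one hydrogen and is bonded to the formyl carbon C2, which carries an oxygen and a hydrogen. The products are `C[C:1](C)=[NH:9]` and `O=[CH:2][CH3:7]`.

Which bonds have to change? Set the two drawings side by side. C1-C7 breaks and N9-C2 breaks. C7-C2 forms, so the methyl group stands on the formyl carbon in the product. C1-N9 rises to a double bond. The four atoms C1, C7, C2 and N9 make up a ring of four at the saddle point.

What would you expect from the structures alone? A forecaster who saw no number reasoned that a four-membered arrangement should give poor overlap. It thought that the methyl carbon would have to bridge two carbons that share no bond, and that the breaking amide bond would be stiffened by delocalisation of the nitrogen lone pair into the carbonyl group. The forecaster judged the products to be ordinary closed-shell molecules, so it expected no strong drive and a very high barrier. It reasoned that the two remaining methyl groups and the nitrogen lone pair should stabilise cation-like character at C1, and that this would keep the barrier from being even higher. On geometry, the forecaster pictured the methyl carbon roughly between its two partners, so it expected the bond from C1 to C7 to be stretched past the middle of its change. The amide bond should, the forecaster argued, give way only as the methyl arrives, and it expected that bond to be elongated but clearly a partial bond.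

Now the saddle point itself. How long are the three bonds there? The calculation gives 1.98 Å for C7-C2 and 2.33 Å for C1-C7 and 1.60 Å for N9-C2 at the transition state. On the breaking carbon-carbon bond: the forecast of 2.05 Å for C1-C7 was 0.28 Å too short. On the amide bond: the forecast of 1.75 Å for N9-C2 was 0.15 Å too long, which counts as a hit.

Lengths alone do not tell you how much bonding is left, so you need bond orders. A word on what they mean: bond orders are Wiberg bond orders in the IAO basis and charges are IAO charges, at B3LYP-D3(BJ)/def2-SVP on the data set's geometries. On how far each breaking bond has come: C1-C7 has made 76% of its change in bond order at the transition state, and N9-C2 has made 42% of its change in bond order. On these two bonds set against each other: the blind forecast that C1-C7 would be further along than N9-C2 at the transition state holds: C1-C7 is further along than N9-C2 at the transition state. For the forming bond, C7-C2 has made 50% of its change in bond order at the transition state. And the bond that is to become the imine double bond? There the calculation gives a bond order of 1.27 for C1-N9. Where does the whole picture stand between the two sides? The calculation says that on average the three forming and breaking bonds stand at 56% of their change in bond order, and the saddle point is central.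

Does C1 carry positive charge at this geometry? The calculation puts 0.29 e on C1 at the transition state, beside -0.56 e on C7.

Only now do you ask about energy. The convention: energies are given in electronic energy at B3LYP-D3/TZVP in the gas phase, unless something else is named, and a barrier is counted from the reactant as the data set optimised it on its own. The saddle point and the energies, at B3LYP-D3/TZVP, come from the RGD1 data set, which assigned the saddle point to this reaction with a trained classifier and reports no path followed from it at a DFT level; ours, on the data set's geometries, are the bond orders and charges, at B3LYP-D3(BJ)/def2-SVP. How high is the climb? The calculation gives a barrier of 92.2 kcal/mol in electronic energy at B3LYP-D3/TZVP in the gas phase (above the reactant as the data set optimised it on its own). On that height: the blind forecast of 72.0 kcal/mol for the barrier in electronic energy at B3LYP-D3/TZVP in the gas phase (above the reactant as the data set optimised it on its own) was 20.2 kcal/mol too low. How do the two sides compare? The calculation gives a reaction energy of 28.5 kcal/mol in electronic energy at B3LYP-D3/TZVP in the gas phase (between the molecules of the two sides, each as the data set optimised it on its own). For the way back, from imine and aldehyde, it gives a reverse barrier of 63.7 kcal/mol in electronic energy at B3LYP-D3/TZVP in the gas phase (above the separate products, each as the data set optimised it on its own).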